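`C[C@H:2]1[CH:6]=[C:4](C2CCC2)[CH2:9][C:8]1=[O:7]`

What does putting a formyl group on C4 in place of a cyclobutyl group do to the loss of carbon monoxide from this five-membered ring ketone?

Let us start with the drawings: `C[C@H:2]1[CH:6]=[C:4](C2CCC2)[CH2:9][C:8]1=[O:7]` is the cyclobutyl member and `C[C@H:2]1[CH:6]=[C:4](C=O)[CH2:9][C:8]1=[O:7]` is the formyl member. In both, the ring runs through C2, C6, C4, C9 and C8. C8 carries the carbonyl oxygen O7, C2 carries a methyl group, C9 is a methylene, and C6 and C4 share the ring double bond. Written out for the cyclobutyl member, the step is `C[C@H:2]1[CH:6]=[C:4](C2CCC2)[CH2:9][C:8]1=[O:7]>>C/[CH:2]=[CH:6]/[C:4](C1CCC1)=[CH2:9].[C-:8]#[O+:7]`. C2-C8 and C9-C8 break, and C8 leaves with O7 as carbon monoxide. C2-C6 rises to a double bond, C4-C9 rises to a double bond, C8-O7 rises to a triple bond, and C6-C4 drops to a single bond. The group you are changing sits on C4. That atom carries neither breaking bond, yet it is bonded directly to C9, one end of C9-C8.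

Before any calculation, a forecaster guessed from the structures what the group would do. The forecaster expected the cyclobutyl group to behave like a plain alkyl position. The forecaster reasoned that the formyl group would be conjugated with the C6-C4 double bond. It reasoned that C9 would turn planar as its bond to C8 loosened, and, mistakenly, that the developing allylic character over C9, C4 and C6 would spread into the formyl carbonyl, which in fact sits on the middle carbon of that allyl unit and is only cross-conjugated with the unit. The forecaster concluded that this supposed spreading would stabilise the transition state and give the formyl member the lower barrier. The forecaster judged that lowering to be limited because the group would stand off the breaking bonds and the reactant would already have its own conjugation.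

For the energies, unless something else is named, an energy here is an electronic energy at ωB97M-V/def2-TZVP on geometries from B3LYP-D3(BJ)/def2-SVP in the gas phase, and a barrier is counted from the reactant at its lowest located minimum. The blind forecast that the formyl member would have the lower barrier holds: the barrier in electronic energy above the reactant at its lowest located minimum at ωB97M-V/def2-TZVP//B3LYP-D3(BJ)/def2-SVP in the gas phase for the cyclobutyl member, 55.5 kcal/mol, is higher than that for the formyl member, 52.9 kcal/mol. As to the size, the blind forecast of 2.0 kcal/mol for the gap by which the formyl member would lie below the other, both barriers taken in electronic energy above the reactant at its lowest located minimum at ωB97M-V/def2-TZVP//B3LYP-D3(BJ)/def2-SVP in the gas phase, came out 0.6 kcal/mol too small, which counts as a hit. In the calculation, the barrier in electronic energy above the reactant at its lowest located minimum at ωB97M-V/def2-TZVP//B3LYP-D3(BJ)/def2-SVP in the gas phase of the cyclobutyl member lies 2.6 kcal/mol above that of the formyl member. A second pair of barriers stands beside these: the barrier in electronic energy above the reactant at its lowest located minimum at B3LYP-D3(BJ)/def2-SVP in the gas phase for the formyl member, 49.6 kcal/mol, is lower than that for the cyclobutyl member, 52.5 kcal/mol.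

Next, look inside the two transition states, taking the bonds one at a time. Bond orders are Wiberg bond orders in the IAO basis, at B3LYP-D3(BJ)/def2-SVP. Begin with C9-C8, the breaking bond at the neighbour of C4. Here C9-C8 at the transition state of the formyl member, 1.93 Å, is shorter than that bond at the transition state of the cyclobutyl member, 2.08 Å, and the share of its change in bond order that C9-C8 has made at the transition state of the formyl member, 47%, is smaller than that at the transition state of the cyclobutyl member, 56%. Then take C2-C8, the breaking bond at the carbon with the methyl group. For this bond, C2-C8 at the transition state of the cyclobutyl member, 2.16 Å, is shorter than that bond at the transition state of the formyl member, 2.36 Å, and the share of its change in bond order that C2-C8 has made at the transition state of the formyl member, 71%, is larger than that at the transition state of the cyclobutyl member, 60%.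

Now set the two bonds of each member against each other. C2-C8 is further along than C9-C8 at the transition state of the formyl member, while at the transition state of the cyclobutyl member, C2-C8 and C9-C8 are about equally far along. The transition state is central in both members.

The step ends at the diene and separate carbon monoxide. There, the reaction energy in electronic energy between the separate, relaxed molecules of the two sides at ωB97M-V/def2-TZVP//B3LYP-D3(BJ)/def2-SVP in the gas phase for the formyl member, 24.5 kcal/mol, and that for the cyclobutyl member, 24.2 kcal/mol, are about the same.

Does the C2-C8 distance at the transition state go along with the barrier?

In this pair the lower barrier in electronic energy above the reactant at its lowest located minimum at ωB97M-V/def2-TZVP//B3LYP-D3(BJ)/def2-SVP in the gas phase goes with the longer C2-C8 distance at the transition state.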